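The ethyl member is `CC[C:1]([CH:7]=[CH2:4])=[CH2:8].N#C[C:2]#[C:9]C#N>>CC[C:1]1=[CH:7][CH2:4][C:2](C#N)=[C:9](C#N)[CH2:8]1`, and the methyl member is `C[C:1]([CH:7]=[CH2:4])=[CH2:8].N#C[C:2]#[C:9]C#N>>C[C:1]1=[CH:7][CH2:4][C:2](C#N)=[C:9](C#N)[CH2:8]1`. As drawn, from left to right, either reaction is a Diels-Alder reaction with an alkyne as the dienophile.

In the ethyl member and the methyl member alike, the alkyne partner is one molecule, with a triple bond between C2 and C9 and a cyano group on each of these two carbons. The diene of each member is a four-carbon chain, C8, C1, C7, C4, with the double bonds C1-C8 and C4-C7 joined through the single bond C7-C1. Two bonds form, C4-C2 and C8-C9, and they join the ends of the diene to the alkyne carbons. No bond breaks outright. C4-C7 drops to a single bond, C1-C8 drops to a single bond, C7-C1 rises to a double bond, and C2-C9 drops to a double bond. The one group that is changed stands on C1: an ethyl group in the ethyl member, a methyl group in the methyl member. C1 itself forms no new bond; it stands next to C8, one end of a new bond, while C4 lies beyond C7. Each product is a six-membered ring, C1, C7, C4, C2, C9, C8, with methylene carbons at C4 and C8, a cyano group on each of C2 and C9, and the ethyl or methyl group on C1.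

One set of geometries, from the gas phase, serves both media; two barriers that lie 1.0 kcal/mol or less apart count as too close to call; the numbers compared are electronic energies at B3LYP-D3(BJ)/def2-SVP; either member's barrier starts from the separated molecules. In the gas phase, the ethyl member has a barrier of 9.5 kcal/mol and the methyl member one of 10.8 kcal/mol, a gap of 1.3 kcal/mol with the ethyl member as the lower. The ethyl member comes to a barrier of 8.0 kcal/mol in a conductor-like polarizable continuum model of toluene, the methyl member to one of 9.3 kcal/mol: the ethyl member has the lower barrier, by 1.3 kcal/mol. The ethyl member's barrier moves by -1.5 kcal/mol from the gas phase to the conductor-like model of toluene, the methyl member's by -1.5 kcal/mol: taken as the methyl member's barrier less the ethyl member's, the gap is +1.3 kcal/mol before the change and after, the same to the tenth. Over 95 counted pairs, made of 130 reactions of this class, a single barrier moves by a median of 0.5 kcal/mol, the gap of a pair by a median of 0.2 kcal/mol, signs left aside; eight of ten gaps stay within 0.4 kcal/mol; where the gap is called in the gas phase, in 60 pairs, the order holds in the conductor-like model of toluene in 58, turns in none and is too close to call in 2; this pair is one of those counted. As for a further pair of this class, what the gap is in the gas phase serves as the estimate in the conductor-like model of toluene, and eight of ten stay within 0.4 kcal/mol of that; a barrier by itself moves by 0.5 kcal/mol in the median, at least twice as far as a gap (0.2 kcal/mol); the 0.4 kcal/mol comes from the spread of the gaps' moves and says nothing of the error of the continuum model. Worked on this pair: a move of 0.0 kcal/mol, within the allowance of 0.4 kcal/mol; and the order stands: the lower barrier is the ethyl member's in the gas phase and in the conductor-like model of toluene.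

How often such an estimate holds was counted on some computed cases of the class; for further cases it may hold less often.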